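`[CH:9]#[N+:4][S-:5].C[C:3]1=[CH:8]CCC1=O`

Question: how does exchanging the methyl group on C3 of `C[C:3]1=[CH:8]CCC1=O` for the methoxy group of `COC1=CCCC1=O` change the barrier and the transition state when the nitrile sulfide `[CH:9]#[N+:4][S-:5]` adds across the ring double bond?

Answer: both ring partners hold a five-membered ring with a carbonyl group. C3 and C8 are the two carbons of the ring double bond, and C3 is also bonded to the carbonyl carbon. C8 bears a hydrogen. The varied group stands directly on C3, an atom that gains a bond, and C8 next to it gains the other. In the other molecule, C9 carries a hydrogen, S5 is the sulfur end, and N4 stands between them. Two bonds form, C9-C8 and S5-C3, and C8-C3 drops to a single bond while C9-N4 drops to a double bond.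

The forecaster mistook C9 for the nucleophilic end of the dipole, which in a nitrile sulfide is the sulfur, and reasoned that C8 would be the electrophilic carbon of the enone. The barrier should then track how electron-poor C8 would be. A methyl group on C3 should do little. The oxygen of a methoxy group should push its lone-pair density through the double bond onto C8, and that, on the forecaster's premise, should make C8 less attractive to C9. The forecaster concluded that the methyl member would have the lower barrier and put a size on the gap.

Energies are given in electronic energy at ωB97M-V/def2-TZVP//B3LYP-D3(BJ)/def2-SVP in the gas phase, unless something else is named, and a barrier is counted from the separated molecules. The blind forecast that the methyl member would have the lower barrier does not hold: the barrier in electronic energy above the separated molecules at ωB97M-V/def2-TZVP//B3LYP-D3(BJ)/def2-SVP in the gas phase for the methoxy member, 7.7 kcal/mol, is lower than that for the methyl member, 10.0 kcal/mol. As for the effect of the exchange, the barrier in electronic energy above the separated molecules at ωB97M-V/def2-TZVP//B3LYP-D3(BJ)/def2-SVP in the gas phase of the methyl member lies 2.3 kcal/mol above that of the methoxy member. The blind forecast of 2.0 kcal/mol for the gap by which the methyl member would lie below the other, both barriers taken in electronic energy above the separated molecules at ωB97M-V/def2-TZVP//B3LYP-D3(BJ)/def2-SVP in the gas phase, came out 4.3 kcal/mol too large. For comparison, the barrier in electronic energy above the separated molecules at B3LYP-D3(BJ)/def2-SVP in the gas phase for the methoxy member, -0.3 kcal/mol, is lower than that for the methyl member, 4.0 kcal/mol.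

The group stands on C3. The bond to ask about now is S5-C3. S5-C3 at the transition state of the methyl member, 2.93 Å, is shorter than that bond at the transition state of the methoxy member, 3.17 Å. The other forming bond ends at C8, the ring neighbour of C3. C9-C8 at the transition state of the methoxy member, 2.22 Å, is longer than that bond at the transition state of the methyl member, 2.18 Å.

Bond orders are Wiberg bond orders in the IAO basis, at B3LYP-D3(BJ)/def2-SVP. On that scale, the mean share of their change in bond order that the two forming bonds have made at the transition state of the methoxy member, 20%, and that at the transition state of the methyl member, 24%, are about the same. As to the place of the saddle point on the path, the transition state is early in both members. The balance between the two forming bonds comes next: the synchronicity at the transition state of the methyl member, 0.76, is larger than that at the transition state of the methoxy member, 0.60. Within the methoxy member, at the transition state of the methoxy member, C9-C8 is further along than S5-C3. At the end of the step, the reaction energy in electronic energy between the separate, relaxed molecules of the two sides at ωB97M-V/def2-TZVP//B3LYP-D3(BJ)/def2-SVP in the gas phase for the methoxy member, -46.9 kcal/mol, and that for the methyl member, -47.4 kcal/mol, are about the same.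

Does the S5-C3 distance at the transition state go along with the barrier in this pair?

In this pair the lower barrier in electronic energy above the separated molecules at ωB97M-V/def2-TZVP//B3LYP-D3(BJ)/def2-SVP in the gas phase goes with the longer S5-C3 distance at the transition state.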